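The question is which bonds have to be made and broken in the step `C[N+:9]([B-:7](F)(F)[CH2:4][C:1](C(F)(F)F)=[CH2:8])=[CH2:5]>>C[N:9]([B:7](F)F)[CH2:5][CH2:8][C:1](C(F)(F)F)=[CH2:4]`, and how its computed barrier stands within its class.

As drawn, from left to right, this step is a transfer of the allyl group from boron to the imine carbon within the adduct of an allylborane with an imine, over a ring of six, giving an aminoborane.

C8-C5 has to form and C4-B7 has to break. The reactant is an overall neutral adduct with two formal charges: B7 carries the negative one and N9 the positive one, and these two atoms are bonded to each other. B7 also bears two fluorines and the methylene carbon C4. N9 also bears a methyl group and is double-bonded to C5, a methylene end. C4 is joined to C1, which bears the trifluoromethyl group and is double-bonded to C8, a second methylene end. As drawn, N9-C5 drops to a single bond, C8-C1 drops to a single bond and C1-C4 rises to a double bond. The product is an open chain with no formal charges: boron has three neighbours, C5 and C8 are two methylene carbons in a row between N9 and C1, and C4 is a methylene end. At the saddle point the reacting atoms form a ring of six atoms, boat in shape.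

Barriers are heights above the reactant at its lowest located minimum; the level is B3LYP-D3(BJ)/def2-SVP throughout, and the kind of energy is electronic; the geometries are those optimised in the gas phase, and a solvent model enters by single-point energies on them. For this step the calculation gives a barrier of 16.3 kcal/mol in the gas phase and of 19.3 kcal/mol in a conductor-like polarizable continuum model of acetonitrile: a change of +3.0 kcal/mol. With 81 steps of this class counted, the shifts centre on a median of +2.1 kcal/mol, with eight of ten inside +0.9 kcal/mol to +3.2 kcal/mol; this step, itself counted, lies within that span. Turning to a further step of this class, the barrier in the gas phase plus 2.1 kcal/mol serves as the estimate of the one in the conductor-like model of acetonitrile, in most cases within 1.2 kcal/mol, the span's greatest distance from the median; that margin is on the change of medium alone; more than half of the median shift is margin here (1.2 kcal/mol of 2.1 kcal/mol): the direction carries to a further step, the size much less so. For the step at hand, 16.3 kcal/mol plus 2.1 kcal/mol gives 18.4 kcal/mol, while the conductor-like model of acetonitrile gives 19.3 kcal/mol; the gap, 0.9 kcal/mol, lies inside the margin; without the 2.1 kcal/mol of the rule the gap is 3.0 kcal/mol.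

How often such an estimate holds was counted on some computed cases of the class; for further cases it may hold less often.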